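`[CH2:4]=[S+:8][O-:7].O=C(c1ccco1)[CH:2]=[CH2:1]`

Two bonds have to be made, C4-C1 and O7-C2, and the drawing shows none that has to break outright: `[CH2:4]=[S+:8][O-:7].O=C(c1ccco1)[CH:2]=[CH2:1]>>O=C(c1ccco1)[C@H:2]1[O:7][S:8][CH2:4][CH2:1]1`. C4-S8 drops to a single bond, and so does C1-C2. As drawn, from left to right, this step is a 1,3-dipolar cycloaddition of a sulfine (a thiocarbonyl oxide) to an alkene.

In the sulfine, C4 is a methylene end doubly bonded to S8, S8 bears the formal positive charge, and O7 bears the formal negative charge. In the alkene, C1 is the methylene end, and C2 carries the carbonyl group, which in turn carries the furan ring. Read the labels with care: C4 goes to C1 and O7 goes to C2. S8 and O7 stay bonded to each other, and C4 stays on S8, so the ring of the product runs C2, O7, S8, C4, C1 and back to C2: five atoms, with the carbonyl group on C2 outside it. In the product both formal charges are gone. In the calculation, the transition state is endo, with the carbonyl group s-trans to the C1-C2 double bond.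

What the drawing cannot say is how this happens along the path, and for that the calculation has to speak. Each claim from here on needs a number behind it. Energies are given in electronic energy at B3LYP-D3(BJ)/def2-SVP in the gas phase, unless something else is named, and a barrier is counted from the complex of the two partners. By bond order is meant the Wiberg bond order in the IAO basis.

Take C4-C1 and O7-C2 on the climb: how long is each, and what bond order does each carry? 24% into the stretch of the path in which the bonds change, the electronic energy at B3LYP-D3(BJ)/def2-SVP in the gas phase stands at 10.6 kcal/mol above the complex of the two partners; C4-C1 is 2.32 Å long (bond order 0.24), O7-C2 is 2.47 Å long (0.12).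

Where does the transition state lie? The transition state lies at 36% of the stretch of the path in which the bonds change, and judged by how far the bond changes have come, the transition state is early.

How high is that summit? The calculation finds a 12.4 kcal/mol barrier in electronic energy above the complex of the two partners at B3LYP-D3(BJ)/def2-SVP in the gas phase. For a second opinion on the same geometry, there is a 21.4 kcal/mol barrier in electronic energy above the complex of the two partners at ωB97M-V/def2-TZVP//B3LYP-D3(BJ)/def2-SVP in the gas phase.

The path has a single stage. Do C4-C1 and O7-C2 change together, or one after the other? Along the path O7-C2 lags behind C4-C1. And by how much, for each of C4-C1 and O7-C2? C4-C1 reaches half of its change at 40% of the stretch of the path in which the bonds change, and O7-C2 reaches half of its change at 63% of that stretch.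

Look again at C4-C1 and O7-C2 on the descent: what do they measure now? 76% into the stretch of the path in which the bonds change, the electronic energy at B3LYP-D3(BJ)/def2-SVP in the gas phase stands at 8.6 kcal/mol below the complex of the two partners; C4-C1 is 1.59 Å long (bond order 0.95), O7-C2 is 1.97 Å long (0.64).

A caution: at 76% of that stretch the path is not yet at its end: the energy there lies 28.4 kcal/mol above the minimum at the product end of the path. The step has a reaction energy in electronic energy between the minima at the two ends of the path at B3LYP-D3(BJ)/def2-SVP in the gas phase that comes to -37.0 kcal/mol. Oxidised sulfur needs a larger basis than def2-SVP. With the geometries unchanged, a better level, ωB97M-V/def2-TZVP, gives this step a reaction energy of -31.0 kcal/mol.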